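What barrier does the step `COC[CH2:4][OH:1].C1CC1[CH:9]=[O:7]>>COC[CH:4]=[O:1].C1CC1[CH2:9][OH:7]` have, and how far does that number differ from one level of theory to another?

H4-C9 and H1-O7 have to form, and H4-C4 and O1-H1 have to break. As drawn, from left to right, this step is an uncatalysed transfer of two hydrogens from an alcohol to a carbonyl group. In the alcohol, C4 bears O1 and H4, and O1 bears H1. In the carbonyl compound, C9 is double-bonded to O7 and carries a three-membered carbon ring. H4 passes from C4 to C9, and H1 passes from O1 to O7. On the alcohol side, C4-O1 rises to a double bond; on the other side, C9-O7 drops to a single bond. Each side of the step therefore holds a carbonyl compound and an alcohol, with the roles of the two carbon skeletons exchanged.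

One set of geometries serves the whole answer: the saddle point and the minima on both sides were optimised at B3LYP-D3(BJ)/def2-SVP, and every other level is a single point on those geometries. Four questions are open. How high is the saddle point above the separated molecules at the level of the geometry? What barrier does each of the other levels give on those geometries? What reaction energy belongs to each level? And how far does each barrier lie from the one at the level of the geometry?

What follows is electronic energy at B3LYP-D3(BJ)/def2-SVP in the gas phase, with each barrier counted from the separated molecules, wherever nothing else is named. The calculation gives a barrier of 24.4 kcal/mol above the separated molecules, in electronic energy at B3LYP-D3(BJ)/def2-SVP in the gas phase. The first single point returns a barrier of 28.6 kcal/mol above the separated molecules, in electronic energy at B3LYP-D3(BJ)/def2-TZVP//B3LYP-D3(BJ)/def2-SVP in the gas phase. The second yields a barrier of 32.4 kcal/mol above the separated molecules, in electronic energy at M06-2X/6-311+G(d,p)//B3LYP-D3(BJ)/def2-SVP in the gas phase. Third in line comes a barrier of 31.6 kcal/mol above the separated molecules, in electronic energy at M06-2X/def2-TZVP//B3LYP-D3(BJ)/def2-SVP in the gas phase. The last single point yields a barrier of 32.5 kcal/mol above the separated molecules, in electronic energy at ωB97M-V/def2-TZVP//B3LYP-D3(BJ)/def2-SVP in the gas phase.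

Now the reaction energies. The level of the geometry has a 7.5 kcal/mol reaction energy between the separate, relaxed molecules of the two sides, in electronic energy at B3LYP-D3(BJ)/def2-SVP in the gas phase. The first two single points return a 6.9 kcal/mol reaction energy between the separate, relaxed molecules of the two sides, in electronic energy at B3LYP-D3(BJ)/def2-TZVP//B3LYP-D3(BJ)/def2-SVP in the gas phase and a 7.4 kcal/mol reaction energy between the separate, relaxed molecules of the two sides, in electronic energy at M06-2X/6-311+G(d,p)//B3LYP-D3(BJ)/def2-SVP in the gas phase. The remaining two yield a 7.2 kcal/mol reaction energy between the separate, relaxed molecules of the two sides, in electronic energy at M06-2X/def2-TZVP//B3LYP-D3(BJ)/def2-SVP in the gas phase and a 6.8 kcal/mol reaction energy between the separate, relaxed molecules of the two sides, in electronic energy at ωB97M-V/def2-TZVP//B3LYP-D3(BJ)/def2-SVP in the gas phase.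

That leaves the shifts of the barrier against the level of the geometry, taken in the same order of levels. To begin with, going from B3LYP-D3(BJ)/def2-SVP to B3LYP-D3(BJ)/def2-TZVP//B3LYP-D3(BJ)/def2-SVP, in electronic energy in the gas phase, raises the barrier, counted from the separated molecules, by 4.2 kcal/mol. Next, going from B3LYP-D3(BJ)/def2-SVP to M06-2X/6-311+G(d,p)//B3LYP-D3(BJ)/def2-SVP, in electronic energy in the gas phase, raises the barrier, counted from the separated molecules, by 8.0 kcal/mol. For the third single point, going from B3LYP-D3(BJ)/def2-SVP to M06-2X/def2-TZVP//B3LYP-D3(BJ)/def2-SVP, in electronic energy in the gas phase, raises the barrier, counted from the separated molecules, by 7.2 kcal/mol. Finally, going from B3LYP-D3(BJ)/def2-SVP to ωB97M-V/def2-TZVP//B3LYP-D3(BJ)/def2-SVP, in electronic energy in the gas phase, raises the barrier, counted from the separated molecules, by 8.1 kcal/mol.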